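I read the groups on and next to the reacting carbons straight off the drawing: `C[C:4]1=[CH:7]CC[CH:1]=[CH:5]1.N#C[C:2]#[C:9]C#N>>C[C:4]1=[CH:5][C@@H:1]2CC[C@H:7]1[C:2](C#N)=[C:9]2C#N`. As drawn, from left to right, this step is a Diels-Alder reaction with an alkyne as the dienophile.

The ring partner is a six-membered carbon ring with two double bonds, C4-C7 and C1-C5, joined through the single bond C4-C5. That makes a four-carbon run, C7, C4, C5, C1, and its two ends, C7 and C1, are the carbons that bond to the alkyne. Each end carries one hydrogen and one ring methylene group, and these two methylene groups are bonded to each other, which closes the ring. One substituent sits on this ring: a methyl group on C4, an inner carbon of the run. The two ends therefore have different neighbours: C7 lies next to the methyl-bearing C4, and C1 lies next to C5, which carries a hydrogen.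

The alkyne is dicyanoacetylene. Its carbons C2 and C9 share the triple bond, and each of them carries one cyano group and no hydrogen.

Two new carbon-carbon bonds form in this step: C7-C2 and C1-C9. C4-C5 rises to a double bond. C7-C4 drops to a single bond, and C5-C1 drops to a single bond. C2-C9 drops to a double bond.

The product has a bridged skeleton with C1 and C7 as bridgeheads, each bearing one hydrogen, and three two-carbon bridges link them: the two methylene groups, the methyl-bearing new double bond, and the new double bond with a cyano group on each carbon.

Geometries from B3LYP-D3(BJ)/def2-SVP; on them electronic energies in the gas phase, barriers from the separated molecules. Between B3LYP-D3(BJ)/def2-SVP and B3LYP-D3(BJ)/def2-TZVP this step's barrier moves by +1.7 kcal/mol: from 8.0 kcal/mol to 9.7 kcal/mol. Its class, 78 steps computed alike, has a median of +2.5 kcal/mol for that change, with eight of ten from +1.6 kcal/mol to +3.1 kcal/mol: this step lies inside that span. For a next step of this class computed alike: add the class's median to the barrier at B3LYP-D3(BJ)/def2-SVP and allow for 0.9 kcal/mol: so near the sum came to the barrier at B3LYP-D3(BJ)/def2-TZVP in eight of ten or more of these steps. For this step the sum is 10.5 kcal/mol and the barrier at B3LYP-D3(BJ)/def2-TZVP 9.7 kcal/mol: 0.8 kcal/mol apart, within the allowance.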